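Exam question: for `N#CC[C:2]1(CC#N)[CH:8]=[CH:6][CH:4]=[CH:9][CH2:1][S:7]1(=O)=O>>N#CC[C:2](CC#N)=[CH:8]/[CH:6]=[CH:4]\[CH:9]=[CH2:1].O=[S:7]=O`, which bonds change, what stands at the reacting atoms, and where does this step stand within its class?

C2-S7 and C1-S7 break, and C2-C8, C6-C4 and C9-C1 each rise to a double bond. The step drawn here, read from left to right, is a cheletropic loss of sulfur dioxide from a 2,7-dihydrothiepine 1,1-dioxide to a hexa-1,3,5-triene whose middle double bond is cis along the chain.

The reactant `N#CC[C:2]1(CC#N)[CH:8]=[CH:6][CH:4]=[CH:9][CH2:1][S:7]1(=O)=O` is a single ring of seven atoms, one sulfur and six carbons. S7 carries two oxygen atoms, each by a double bond, and its two ring neighbours are C1 and C2. C2 is the ring carbon with two cyanomethyl groups, each a methylene carbon that bears a cyano group, and it has no hydrogen atom. C1 is a ring methylene with two hydrogen atoms. From C2 the ring continues through C8, C6, C4 and C9 to C1, and each of these four inner carbons has one hydrogen atom. C8-C6 and C4-C9 are the double bonds of the ring, and each drops to a single bond in the product. Two molecules stand on the product side. One is `O=[S:7]=O`, the sulfur dioxide, in which S7 has its two oxygen atoms as its sole partners. The other is `[CH2:1]=[CH:9]/[CH:4]=[CH:6]\[CH:8]=[C:2](CC#N)CC#N`, an open chain of six carbons with three double bonds in alternation. Its ends are C1, a terminal methylene attached by its double bond to C9, and C2, which bears both cyanomethyl groups and is attached by its double bond to C8.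

Both levels are run on one set of geometries, from B3LYP-D3(BJ)/def2-SVP; each reaction energy is taken between the separate, relaxed molecules of the two sides; electronic energies in the gas phase are used throughout. This step's reaction energy reads 8.4 kcal/mol at B3LYP-D3(BJ)/def2-SVP and 13.7 kcal/mol at ωB97M-V/def2-TZVP: the reaction energy shifts by +5.3 kcal/mol. Over 137 counted steps of this class, shifts run from +5.3 kcal/mol to +8.6 kcal/mol in eight cases of ten, with a median of +7.2 kcal/mol; this step, one of those counted, lies at the lower end of that span. On a further step of the class, the reaction energy at ωB97M-V/def2-TZVP is estimated as the one at B3LYP-D3(BJ)/def2-SVP plus 7.2 kcal/mol, allowing 1.9 kcal/mol, that span's farthest reach from its median; the margin is on the shift between the two levels alone, not on how accurate either level is. This step by the rule: 8.4 kcal/mol plus 7.2 kcal/mol comes to 15.6 kcal/mol; the calculation at ωB97M-V/def2-TZVP has 13.7 kcal/mol; the difference, 1.9 kcal/mol, is inside the margin.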